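Which groups sit on or next to the reacting atoms in `C[C:3](=[O:5])[CH:10]=[C:2]=[O:4].C/[CH:9]=[N:8]/c1ccccc1>>C[C:3]1=[CH:10][C:2](=[O:4])[N:8](c2ccccc2)[C@@H:9](C)[O:5]1`? In the ketene a methyl group sits on C3, and C3 also carries O5 as a carbonyl oxygen. Next to C3 stands C10, a carbon with one hydrogen. C10 is doubly bonded to C2, and C2 is doubly bonded to O4, so C2 bears no hydrogen and no group of its own. In the imine C9 bears a methyl group and one hydrogen and is doubly bonded to N8, and N8 carries a phenyl group.

Which atoms make up the ring of the product? O5, C3, C10 and C2 form a run of four atoms in the ketene, with O5 and C2 at its ends. C9 and N8 form a run of two atoms in the imine. Joined end to end, these runs close a ring, and the product as drawn has a six-membered ring of O5, C3, C10, C2, N8 and C9.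

Which end meets which? In the product O5 is bonded to C9 and C2 is bonded to N8. Two bonds form and none breaks. C9 now carries O5, N8, a methyl group and one hydrogen, and it is a stereocentre as drawn. N8 carries C2, C9 and the phenyl group, and C2 carries O4 outside the ring.

Where does the ring's double bond lie? As drawn it joins C3 and C10, with the methyl group on C3 and the hydrogen on C10.

How high is the barrier of this step?

Each number in a solvent rests on single points at the gas-phase geometries, in electronic energy at B3LYP-D3(BJ)/def2-SVP, and is set against the gas phase; the barrier is counted from the complex of the two partners; up to 0.5 kcal/mol counts as about the same. The calculation gives a barrier of 3.9 kcal/mol in the gas phase. In acetonitrile the conductor-like model raises the barrier by 0.7 kcal/mol and SMD raises it by 0.4 kcal/mol: the second counts as about the same as in the gas phase. In toluene the conductor-like model raises the barrier by 0.4 kcal/mol and SMD lowers it by 0.3 kcal/mol: both count as about the same as in the gas phase. Between the two solvents in the conductor-like model the barrier differs by 0.3 kcal/mol, which counts as about the same.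

Charges are IAO charges. The labelled atoms are the carbons C2, C3, C9 and C10, the oxygens O4 and O5 and the nitrogen N8: at them O5-C9 and C2-N8 form, C3-C10 rises to a double bond, and O5-C3, C10-C2 and C9-N8 drop to single bonds. Signs aside, the labelled atoms bear about as much charge at the transition state as at the reactant end of the path. In every 100 steps computed alike whose labelled atoms bear about as much charge, signs aside, at the transition state, acetonitrile in the conductor-like model lowers the barrier in 51, raises it in 16 and leaves it about the same in 33: this step belongs to the 16 with the higher barrier; in SMD acetonitrile leaves this step's barrier about the same.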